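I look at the drawing first: `C1C[C:6](=[CH2:9])[C:3]1=[CH2:2].CCC[CH:4]=[O:7]>>CCC[C@@H:4]1[CH2:2][C:3]2=[C:6](CC2)[CH2:9][O:7]1`. C2 and C9 are methylene ends. C2 sits on C3 and C9 sits on C6, and C3 and C6 are neighbours in a four-membered ring. C4 is the aldehyde carbon. It carries a propyl group and one hydrogen, and O7 is double-bonded to it.

Now I commit to the bonds. C2-C4 forms. C9-O7 forms. C3-C6 rises to a double bond. C2-C3 and C6-C9 each drop to a single bond, and so does C4-O7. The product has a new six-membered ring that holds O7.

As drawn, from left to right, this step is a hetero-Diels-Alder reaction of a diene with a heterodienophile.

Before any number, I set down what a forecaster made of the structures. The forecaster reasoned that the small ring should hold the diene ready at no penalty. The forecaster thought that a plain aliphatic aldehyde with no activation and no catalyst should be a reluctant partner. It expected a barrier above that of an activated all-carbon partner. The forecaster argued that trading pi bonds for sigma bonds should pay. It expected the ring double bond and the surrendered carbon-oxygen double bond to cost something. The step should end downhill, but it should release less than an all-carbon case would.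

Now I need an energy. The level is ωB97M-V/def2-TZVP//B3LYP-D3(BJ)/def2-SVP in the gas phase, the energies are given in electronic energy and a barrier is counted from the separated molecules, unless something else is named. The calculation finds a 26.7 kcal/mol barrier in electronic energy above the separated molecules at ωB97M-V/def2-TZVP//B3LYP-D3(BJ)/def2-SVP in the gas phase. The blind forecast of 31.0 kcal/mol for the barrier in electronic energy above the separated molecules at ωB97M-V/def2-TZVP//B3LYP-D3(BJ)/def2-SVP in the gas phase lies 4.3 kcal/mol over the calculated value.

I go through the kinds of energy, one at a time. Zero-point energy comes first, and I get a 29.1 kcal/mol barrier in electronic energy with zero-point energy above the separated molecules at ωB97M-V/def2-TZVP//B3LYP-D3(BJ)/def2-SVP in the gas phase. For enthalpy I note a 28.1 kcal/mol barrier in enthalpy above the separated molecules at ωB97M-V/def2-TZVP//B3LYP-D3(BJ)/def2-SVP in the gas phase.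

The free energy of activation is the free-energy gap between the saddle point and the starting molecules, and it is the quantity that enters a rate.

Here I find a 42.2 kcal/mol barrier in free energy (harmonic, 1 atm) above the separated molecules at ωB97M-V/def2-TZVP//B3LYP-D3(BJ)/def2-SVP in the gas phase. Treating the low modes after Grimme, I have a 42.5 kcal/mol barrier in free energy (low modes after Grimme, 1 atm) above the separated molecules at ωB97M-V/def2-TZVP//B3LYP-D3(BJ)/def2-SVP in the gas phase. Now the standard state changes, and the harmonic treatment gives a 40.3 kcal/mol barrier in free energy (harmonic, 1 M) above the separated molecules at ωB97M-V/def2-TZVP//B3LYP-D3(BJ)/def2-SVP in the gas phase. The Grimme treatment there gives a 40.6 kcal/mol barrier in free energy (low modes after Grimme, 1 M) above the separated molecules at ωB97M-V/def2-TZVP//B3LYP-D3(BJ)/def2-SVP in the gas phase.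

Next I keep the geometries and change the method. One set of structures, the saddle point and the minima on both sides as optimised at B3LYP-D3(BJ)/def2-SVP, gives a barrier in electronic energy above the separated molecules in the gas phase of 21.7 kcal/mol at B3LYP-D3(BJ)/def2-SVP, 23.2 kcal/mol at M06-2X/6-31G(d), 19.3 kcal/mol at PBE0-D3(BJ)/def2-SVP and 26.7 kcal/mol at ωB97M-V/def2-TZVP. I set each one against the geometry's own level. In electronic energy in the gas phase, the change from B3LYP-D3(BJ)/def2-SVP to M06-2X/6-31G(d)//B3LYP-D3(BJ)/def2-SVP raises the barrier, counted from the separated molecules, by 1.5 kcal/mol. In electronic energy in the gas phase, the change from B3LYP-D3(BJ)/def2-SVP to PBE0-D3(BJ)/def2-SVP//B3LYP-D3(BJ)/def2-SVP lowers the barrier, counted from the separated molecules, by 2.4 kcal/mol.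

Solvent comes last, with the polar medium first. Going from the gas phase to a conductor-like polarizable continuum model of acetonitrile at B3LYP-D3(BJ)/def2-SVP, in electronic energy, raises the barrier, counted from the separated molecules, by 1.5 kcal/mol. The second model gives this: going from the gas phase to the SMD (solvation model based on density) continuum model of acetonitrile at B3LYP-D3(BJ)/def2-SVP, in electronic energy, raises the barrier, counted from the separated molecules, by 1.1 kcal/mol. Then I take the other solvent. Going from the gas phase to a conductor-like polarizable continuum model of toluene at B3LYP-D3(BJ)/def2-SVP, in electronic energy, moves the barrier, counted from the separated molecules, by 0.8 kcal/mol: the two values count as about the same. I check its second model too. Going from the gas phase to the SMD (solvation model based on density) continuum model of toluene at B3LYP-D3(BJ)/def2-SVP, in electronic energy, moves the barrier, counted from the separated molecules, by 0.7 kcal/mol: the two values count as about the same.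

Where does the step lead? The separate molecules give a -23.0 kcal/mol reaction energy in electronic energy between the separate, relaxed molecules of the two sides at ωB97M-V/def2-TZVP//B3LYP-D3(BJ)/def2-SVP in the gas phase. The blind forecast of -17.0 kcal/mol for the reaction energy in electronic energy between the separate, relaxed molecules of the two sides at ωB97M-V/def2-TZVP//B3LYP-D3(BJ)/def2-SVP in the gas phase lies 6.0 kcal/mol over the calculated value. The path's ends give a -18.1 kcal/mol reaction energy in electronic energy between the minima at the two ends of the path at ωB97M-V/def2-TZVP//B3LYP-D3(BJ)/def2-SVP in the gas phase. The geometry's own method gives a -15.7 kcal/mol reaction energy in electronic energy between the minima at the two ends of the path at B3LYP-D3(BJ)/def2-SVP in the gas phase.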